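`[H]/N=[CH:8]/[C:2](O)=[C:7]=C`

Start with what the drawing shows. On the left-hand side C8 carries one hydrogen, H8, and a double bond to the nitrogen of an imine, and that nitrogen has a hydrogen of its own. Its neighbour C2 carries the hydroxyl group. On the other side of C2 sits C7, the middle carbon of an allene that finishes in a methylene group, and C7 carries no hydrogen. The step as drawn is `[H]/N=[CH:8]/[C:2](O)=[C:7]=C>>C=[CH:7][C:2](O)=[C:8]=N`.

Set the two sides against each other and the change is easy to read. H8 travels from one neighbour of C2 to the other, so C7-H8 forms and C8-H8 breaks. C2-C8 rises to a double bond, and C2-C7 drops to a single bond. The hydroxyl group stays on C2 on both sides. The methylene group and C7 now make a plain alkene, and C8 stands in a run of two double bonds from C2 out to the nitrogen. C8 and C7 are only two bonds apart, and that short hop is the whole step.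

From the structures alone, one would expect this hop to be hard. The forecaster pictured H8 passing through a tight triangular arrangement over C2. It reasoned that the bridging hydrogen could not keep good overlap with both carbons at once. The forecaster argued that the orbital phases across the three carbons would be unfavourable for a suprafacial transfer. The imine nitrogen and the hydroxyl oxygen were expected to soften this somewhat through polarization. The forecaster also thought that the allene would help by wanting to become an alkene. The basic penalty of a four-centre hydrogen transfer was still expected to remain, and the forecaster guessed a figure for the barrier on that reasoning.

The forecaster reasoned that breaking at C8 would have to be well advanced before C7 could accept the hydrogen, so C8-H8 should change before C7-H8 does. The forecaster judged the reaction to be near thermoneutral, with the alkene gain offsetting the loss of the imine. A transition state near the midpoint should come with that. The forecaster expected one continuous stage through one saddle point, with no intermediate plateau.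

Now to the calculation. For all that comes next, barriers are counted from the minimum at the reactant end of the path; unless something else is named they are given in electronic energy, in the gas phase, at B3LYP-D3(BJ)/def2-SVP. Likewise, the bond orders are of Wiberg's kind, in the IAO basis and the charges are IAO charges.

What to look at in the molecule is where H8 stands between C7 and C8. 7% into the stretch of the path in which the bonds change, the electronic energy at B3LYP-D3(BJ)/def2-SVP in the gas phase stands at 37.7 kcal/mol above the minimum at the reactant end of the path; C7-H8 is 1.89 Å long (bond order 0.05), C8-H8 is 1.13 Å long (0.85).

The next place to look is the top of the climb. Where does the transition state lie? The transition state comes at 47% of the stretch of the path in which the bonds change. The blind forecast that the transition state would be central holds: judged by how far the bond changes have come, the transition state is central. At the saddle point the reacting atoms C8, C2, C7 and H8 form a ring of four atoms.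

How high is that ring on the energy scale? The calculation puts the saddle point at a barrier of 60.8 kcal/mol in electronic energy above the minimum at the reactant end of the path at B3LYP-D3(BJ)/def2-SVP in the gas phase. Beside it stands a barrier of 65.5 kcal/mol in electronic energy above the minimum at the reactant end of the path at ωB97M-V/def2-TZVP//B3LYP-D3(BJ)/def2-SVP in the gas phase. On the height of the climb, the blind forecast of 56.0 kcal/mol for the barrier in electronic energy above the minimum at the reactant end of the path at B3LYP-D3(BJ)/def2-SVP in the gas phase was 4.8 kcal/mol too low.

Do the two bonds to H8 change together or one after the other? C8-H8 reaches half of its change at 45% of the stretch of the path in which the bonds change, and C7-H8 reaches half of its change at 49% of that stretch. As to the sequence, the blind forecast that C8-H8 would change before C7-H8 along the path stays open: the calculation does not settle it. The forecast that the path would run in one stage holds: along the path the bonds change in one stage.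

Past the saddle point, the same two bonds to H8 are the ones to read. 93% into the stretch of the path in which the bonds change, the electronic energy at B3LYP-D3(BJ)/def2-SVP in the gas phase stands at 36.0 kcal/mol above the minimum at the reactant end of the path; C7-H8 is 1.12 Å long (bond order 0.87), C8-H8 is 1.94 Å long (0.04). The point at 93% of that stretch is not the path's end: its energy stands 32.0 kcal/mol above the minimum at the product end of the path. The calculation gives a reaction energy in electronic energy between the minima at the two ends of the path at B3LYP-D3(BJ)/def2-SVP in the gas phase that comes to 4.0 kcal/mol. At this level, the reaction lies somewhat uphill of the forecaster's near-thermoneutral guess.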